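`[CH3:7][OH:5].C[C:9](C)=[N:8]c1c(F)c(F)c(F)c(F)c1F`

Two methyl groups sit on the imine carbon C9 and a pentafluorophenyl ring sits on the imine nitrogen N8 of `C[C:9](C)=[N:8]c1c(F)c(F)c(F)c(F)c1F`, and its partner is methanol, `[CH3:7][OH:5]`, with three hydrogens on C7 and one on O5. The right-hand side of the drawing holds formaldehyde, `[CH2:7]=[O:5]`, and the amine `C[CH:9](C)[NH:8]c1c(F)c(F)c(F)c(F)c1F`. The step drawn here, read from left to right, is an uncatalysed transfer of two hydrogens from an alcohol to an imine. The ring on N8 is a six-membered carbon ring with a fluorine on each of its five other carbons. The imine joins C9 to N8 by a double bond and has no hydrogen on either atom. Methanol supplies both incoming atoms. H7 passes from C7 to C9: H7-C7 breaks and H7-C9 forms. H5 passes from O5 to N8: O5-H5 breaks and H5-N8 forms. C7-O5 rises to a double bond, the carbonyl group of formaldehyde. C9-N8 drops to a single bond. C9 is bonded to three atoms in the imine and to four in the amine, and C7 is bonded to four atoms in methanol and to three in formaldehyde. In the amine, C9 bears the former H7, N8 and the two methyl groups, an isopropyl group on nitrogen, and N8 bears the former H5, C9 and the pentafluorophenyl ring. Barriers are heights above the separated molecules; a solvent model enters by single points alone, on the geometries optimised in the gas phase; one level serves throughout, B3LYP-D3(BJ)/def2-SVP, and the energies are electronic. From the gas phase to a conductor-like polarizable continuum model of acetonitrile this step's barrier goes from 23.5 kcal/mol to 24.8 kcal/mol, and the shift is +1.3 kcal/mol. Looking at all 167 counted steps of this class, a median shift of +1.3 kcal/mol is found, and a span of +0.6 kcal/mol to +1.9 kcal/mol for eight of ten; this step is one of the counted; it lies within that span. If a further step of this class is in question, the barrier in the conductor-like model of acetonitrile is estimated as the one in the gas phase plus 1.3 kcal/mol; that estimate has a margin of 0.7 kcal/mol, the span's greatest distance from the median; the margin takes up the spread of the shift: how near a continuum model comes to a real solvent is another matter; more than half of the median shift is margin here (0.7 kcal/mol of 1.3 kcal/mol): the direction carries to a further step, the size much less so. Put to this step, the rule gives 23.5 kcal/mol plus 1.3 kcal/mol, or 24.8 kcal/mol: to the tenth the barrier computed in the conductor-like model of acetonitrile; without the 1.3 kcal/mol of the rule the gap is 1.3 kcal/mol. On the same geometries the more reliable ωB97M-V/def2-TZVP gives this step a gas-phase barrier of 34.8 kcal/mol.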